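Which groups sit on the reacting atoms, and what does the drawing alone tell us? Take the hydrogen member as drawn: `[CH2:4]=[CH:7][CH:6]=[CH2:8].C/[N:2]=[CH:3]/C1CC1>>C[N:2]1[CH2:8][CH:6]=[CH:7][CH2:4][C@@H:3]1C1CC1`. The diene is `[CH2:4]=[CH:7][CH:6]=[CH2:8]` and its partner is `C/[N:2]=[CH:3]/C1CC1`. In this partner, C3 bears the cyclopropyl group and N2 bears a methyl group. C4 and C8 are the two ends of the diene, and here both are methylene ends. C4-C3 forms and C8-N2 forms, and the reacting atoms make a ring of six atoms at the transition state. As drawn, C7-C6 rises to a double bond, while C4-C7, C6-C8 and C3-N2 each drops to a single bond.

What differs between the members? One place: the group on C4. The partner stays the same throughout. The diene `[CH2:8]=[CH:6]/[CH:7]=[CH:4]/C(C)=O` puts an acetyl group on C4, `[CH2:8]=[CH:6]/[CH:7]=[CH:4]/C` a methyl group and `[CH2:8]=[CH:6]/[CH:7]=[CH:4]/OC` a methoxy group. By the atom that joins the group to C4, the members fall into three sets: carbon in the acetyl and methyl members, oxygen in the methoxy member, and hydrogen in the hydrogen member. In the acetyl member, that carbon is itself a carbonyl carbon. C8 remains a methylene end in all four. The varied group therefore stands directly on an atom of the new C4-C3 bond, and C8-N2 lies at the other end of the diene.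

Three things stay open, and a drawing answers none of them: how high each barrier is, whether the reaction energy goes along with it, and whether the geometry of the transition state does.

Before any barrier can be trusted, we must know what is being counted: the setting, unless another is named: electronic energy, ωB97M-V/def2-TZVP//B3LYP-D3(BJ)/def2-SVP, the gas phase, with a barrier measured from the separated molecules. The members are compared by their endo transition states, and the exo ones are left out. How high, then, are the four climbs? The calculation lines them up in rising order of the barrier in electronic energy above the separated molecules at ωB97M-V/def2-TZVP//B3LYP-D3(BJ)/def2-SVP in the gas phase: the acetyl member, 22.1 kcal/mol; the methyl member, 28.1 kcal/mol, and the hydrogen member, 28.2 kcal/mol, about the same; the methoxy member, 31.8 kcal/mol. For the span of the series, it has a range of 9.7 kcal/mol between the lowest and the highest value of the barrier in electronic energy above the separated molecules at ωB97M-V/def2-TZVP//B3LYP-D3(BJ)/def2-SVP in the gas phase in the series.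

Can the energy of the whole reaction stand in for the barrier? The values have to be seen first: in rising order of the reaction energy in electronic energy between the separate, relaxed molecules of the two sides at ωB97M-V/def2-TZVP//B3LYP-D3(BJ)/def2-SVP in the gas phase: the hydrogen member, -32.5 kcal/mol; the methyl member, -30.5 kcal/mol; the acetyl member, -28.4 kcal/mol; the methoxy member, -24.9 kcal/mol. Does the reaction energy go along with the barrier here?

Among the four members, in three of the five pairs that differ in both, the lower barrier in electronic energy above the separated molecules at ωB97M-V/def2-TZVP//B3LYP-D3(BJ)/def2-SVP in the gas phase goes with the lower reaction energy between the separate, relaxed molecules of the two sides, in the other two with the higher: the two do not go one way together.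

Now the distances at the transition state. How long is the bond that forms at the atom carrying the group? In rising order of the length of C4-C3 at the transition state: the methyl member, 2.19 Å; the hydrogen member, 2.25 Å, and the methoxy member, 2.25 Å, about the same; the acetyl member, 2.43 Å. And the bond at the other end of the diene? In rising order of the length of C8-N2 at the transition state: the acetyl member, 1.92 Å, and the methoxy member, 1.93 Å, about the same; the hydrogen member, 2.00 Å; the methyl member, 2.04 Å. Does the C8-N2 distance go along with the barrier here?

Among the four members, in two of the four pairs that differ in both, the lower barrier in electronic energy above the separated molecules at ωB97M-V/def2-TZVP//B3LYP-D3(BJ)/def2-SVP in the gas phase goes with the shorter C8-N2 distance at the transition state, in the other two with the longer: the two do not go one way together; in one further pair the barrier differs though that distance does not.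

A distance is one measure of a new bond, and bond order is another: the bond orders are of Wiberg's kind, in the IAO basis, at B3LYP-D3(BJ)/def2-SVP. How far has C4-C3 come in each member? The answer runs in rising order of the share of its change in bond order that C4-C3 has made at the transition state: the acetyl member, 25%; the methoxy member, 35%, and the hydrogen member, 36%, and the methyl member, 39%, about the same. The same question must be put to the other new bond. In the calculation, C8-N2 has covered 46% of the way to its product bond order at the transition state of the hydrogen member, and C8-N2 has covered 44% of the way to its product bond order at the transition state of the methyl member. For the two remaining members, C8-N2 has covered 51% of the way to its product bond order at the transition state of the methoxy member, and C8-N2 has covered 51% of the way to its product bond order at the transition state of the acetyl member.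

Where does each transition state stand on its path? For the group with the carbonyl carbon, the transition state of the acetyl member is early. For the three others, the transition state of the hydrogen member is central, the transition state of the methyl member is central, and the transition state of the methoxy member is central.

One last check compares the two new bonds within a single member. Which has come further in the acetyl member? Here, C8-N2 is further along than C4-C3 at the transition state of the acetyl member. And in the methyl member? There, C8-N2 and C4-C3 are about equally far along at the transition state of the methyl member.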